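The problem as it is set: `C=C(C)[C:1](O)=[O:5].N[O:4][CH2:6][CH3:9]>>[CH2:9]=[CH2:6].C=C(C)[C:1](O)([OH:5])[O:4]N`. How high is the barrier, and how long are the four forming and breaking bonds at the transition state? The convention for the answer comes next. The RGD1 data set gives the saddle point and the energies: electronic energies at B3LYP-D3/TZVP in the gas phase, each side as the set optimised it, each molecule on its own. Ours, on the set's geometries, are the bond orders (Wiberg, IAO basis) and the IAO charges, at B3LYP-D3(BJ)/def2-SVP. The set assigned the saddle point to this reaction with a trained classifier, and it reports no path followed from it at a DFT level.

I read the structures. One reactant is `C=C(C)[C:1](=[O:5])O`, an acid with the carbonyl carbon C1 and the carbonyl oxygen O5. The other is `[CH3:9][CH2:6][O:4]N`, where O4 bears an amino group and an ethyl group made of C6 and C9. The products are `C=C` and `C=C(C)C(O)(O)ON`.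

Which bonds? O4-C1 forms and H9-O5 forms. C9-H9 breaks and C6-O4 breaks. In the drawn structures C1-O5 drops to a single bond and C6-C9 rises to a double bond. I commit to that list.

What kind of transition state? The reacting atoms C1, O5, H9, C9, C6 and O4 form a ring of six atoms.

Now the height. The forecaster reasoned that an unactivated bond from carbon to hydrogen and a carbon-oxygen bond both have to break. It reasoned that the acid carbon should be a weak electrophile and that no catalyst would steady any charge. The forecaster argued that related eliminations through rings of this size are costly and that this one should cost more, since the new bond to a tetrahedral carbon would be weak. The forecaster thought the amino group on O4 would ease the cost somewhat.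

On lengths, the forecaster pictured H9 near the middle between C9 and O5 or slightly beyond it. The forecaster expected O4 to bind C1 substantially while remaining longer than a full single bond.

For the climb the calculation gives a barrier of 58.7 kcal/mol above the separate reactants. On the height: the blind forecast of 60.0 kcal/mol for the barrier lies 1.3 kcal/mol over the calculated value and counts as a hit. The two sides differ by a reaction energy that comes to 19.7 kcal/mol. The way back has a reverse barrier of 39.0 kcal/mol above the separate products.

Next the geometry. The optimised saddle point shows 1.63 Å for O4-C1 and 1.37 Å for H9-O5 and 1.28 Å for C9-H9 and 2.00 Å for C6-O4 at the transition state. The forecast of 1.60 Å for O4-C1 is 0.03 Å shorter than the calculated value and counts as a hit. Concerning the hydrogen's bond to carbon, the forecast of 1.35 Å for C9-H9 is 0.07 Å longer than the calculated value and counts as a hit.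

How far has each bond come? In bond order, O4-C1 has made 68% of its change in bond order, and C6-O4 has made 61% of its change in bond order. For the two bonds to hydrogen I note that C9-H9 has made 46% of its change in bond order, and H9-O5 has made 38% of its change in bond order. On average the four forming and breaking bonds stand at 53% of their change in bond order.

In short: a barrier of 58.7 kcal/mol above the separate reactants at B3LYP-D3/TZVP; O4-C1 at 1.63 Å and H9-O5 at 1.37 Å and C9-H9 at 1.28 Å and C6-O4 at 2.00 Å at the transition state.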